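The forecaster had the drawn structures, the bonds that change, the level and the medium. It had no energy, no length and no bond order from the calculation.

What do the structures show? Partner A is `C/[CH:4]=[CH:2]/Cl`, which bears C2 and C4, and partner B is `C[C:1](=[O:10])[O:3][OH:5]`, which bears C1, O3, O5, H5 and O10. In `C/[CH:4]=[CH:2]/Cl` the carbon C4 bears a methyl group and C2 bears the chlorine. In `C[C:1](=[O:10])[O:3][OH:5]` the oxygen O5 is the outer atom of the peroxy unit and carries H5, while O10 is the carbonyl oxygen on C1. The products are the three-membered ring `C[C@@H:4]1[O:5][C@H:2]1Cl` and the acid `C[C:1](=[O:3])[OH:10]`. To get there, C4-O5 forms and C2-O5 forms, O5-O3 breaks, O5-H5 breaks and H5-O10 forms.

How high would the barrier be? The forecaster reasoned that the methyl group should help the double bond to attack O5. It thought that the chlorine would pull electron density away, so the alkene should react less readily than a plainly alkylated one. Counting from the complex of the two partners, the forecaster expected a moderate barrier.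

What would the saddle point look like? The forecaster expected the oxygen-oxygen bond to be stretched beyond its normal length there. It thought that the hydrogen shift should trail, with H5 expected to remain on O5 and only in loose contact with O10. The forecaster reasoned that a partly broken oxygen-oxygen bond, long carbon-oxygen contacts and an untransferred hydrogen should put the transition state in the central region.

Now the calculation, beginning with the energy scale: barriers are counted from the complex of the two partners; unless something else is named they are given in electronic energy, in the gas phase, at B3LYP-D3(BJ)/def2-SVP. The optimised saddle point has a single imaginary frequency of 453i cm-1, and the climb to it comes out as a barrier of 19.9 kcal/mol in electronic energy above the complex of the two partners at B3LYP-D3(BJ)/def2-SVP in the gas phase. On the height, the blind forecast of 17.0 kcal/mol for the barrier in electronic energy above the complex of the two partners at B3LYP-D3(BJ)/def2-SVP in the gas phase lies 2.9 kcal/mol under the calculated value.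

Where does the energy go? The 2.9 kcal/mol of electronic energy to distort partner A, the 29.1 kcal/mol of electronic energy to distort partner B and the electronic interaction energy of -17.8 kcal/mol between them add up to the barrier of 14.2 kcal/mol in electronic energy above the separated molecules at B3LYP-D3(BJ)/def2-SVP in the gas phase. One caution: in a basis of this size each partner borrows the other's basis functions once the two are close, which lowers the complex and the transition state by a few kcal/mol against the separated molecules (basis-set superposition).

How long is the peroxy bond? The path starts with an O5-O3 distance of 1.43 Å at the reactant end of the path, and the saddle point shows an O5-O3 distance of 1.86 Å at the transition state. The forecast of 1.88 Å for O5-O3 is 0.02 Å longer than the calculated value and counts as a hit.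

Where is the hydrogen? The computed structure keeps an O5-H5 distance of 1.02 Å and has an H5-O10 distance of 1.60 Å. For the contact to the carbonyl oxygen, the forecast of 1.65 Å for H5-O10 is 0.05 Å longer than the calculated value and counts as a hit.

What of the two carbon-oxygen contacts? In the optimised geometry C4-O5 at the transition state, 1.92 Å, is shorter than C2-O5, 2.18 Å.

How far have the bonds come? A word on the measures is needed: bond orders are Wiberg bond orders in the IAO basis and charges are IAO charges. By these, O5-O3 has made 50% of its change in bond order at the transition state and C4-O5 has made 43% of its change in bond order. Next, C2-O5 has made 27% of its change in bond order. For the hydrogen, H5-O10 has made 16% of its change in bond order and O5-H5 has made 13% of its change in bond order. Over the whole set, on average the several forming and breaking bonds stand at 30% of their change in bond order. As to the place of the saddle point on the path, the blind forecast that the transition state would be central does not hold: the saddle point is early.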